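`C[C@@H:5]1[CH:6]=[C:4](c2ccc([N+](=O)[O-])cc2)[CH2:7][C:8]1=[O:3]`

Look at C5-C8 and C7-C8, at C5-C6, C4-C7 and C8-O3, and at C6-C4: these are the bonds to watch as you read this reaction, `C[C@@H:5]1[CH:6]=[C:4](c2ccc([N+](=O)[O-])cc2)[CH2:7][C:8]1=[O:3]>>C/[CH:5]=[CH:6]\[C:4](c1ccc([N+](=O)[O-])cc1)=[CH2:7].[C-:8]#[O+:3]`. The step drawn here, read from left to right, is a cheletropic loss of carbon monoxide from a cyclic ketone to a diene.

What is the reactant? It is a five-membered ring of carbon atoms, and you walk round it as C8, C5, C6, C4, C7 and back to C8. C8 is the carbonyl carbon, double-bonded to O3, and its two ring neighbours are C5 and C7. C5 is a stereocentre: it bears a methyl group and one hydrogen. C6 bears one hydrogen and is double-bonded to C4. C4 carries a phenyl ring with a nitro group para to the point of attachment. C7 is a methylene group between C4 and C8.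

What has to change? C5-C8 and C7-C8 break, and C8 and O3 leave the ring as one molecule. In that molecule C8-O3 rises to a triple bond, drawn with a formal minus charge on C8 and a formal plus charge on O3. No bond forms between atoms that were apart.

What is new in the other product? C5-C6 rises to a double bond, C4-C7 rises to a double bond, and C6-C4 drops to a single bond. C7 is now a terminal methylene end, C5 is a stereocentre no longer, and the methyl group and C4 are drawn cis across C5-C6.

Both barriers are electronic energies in the gas phase, counted from the reactant at its lowest located minimum, on geometries from B3LYP-D3(BJ)/def2-SVP. This step's barrier reads 57.8 kcal/mol at B3LYP-D3(BJ)/def2-SVP and 53.7 kcal/mol at B3LYP-D3(BJ)/def2-TZVP, a move by -4.1 kcal/mol. Its class, 378 steps computed alike, has a median of -3.5 kcal/mol for that change, with eight of ten from -4.0 kcal/mol to -2.7 kcal/mol: this step lies under the lower end of that span. A next step of this class computed alike: its barrier at B3LYP-D3(BJ)/def2-SVP plus the class's median, give or take 0.8 kcal/mol, is what to expect at B3LYP-D3(BJ)/def2-TZVP: it held in eight of ten or more of these steps. Tried on this step: 54.3 kcal/mol expected, 53.7 kcal/mol found at B3LYP-D3(BJ)/def2-TZVP: off by 0.6 kcal/mol, inside the allowance.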